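Take the step `C[O:1][CH:2](O)[CH2:4][N+:6](=O)[O-]>>C[O:1][CH2:4][CH:2](O)[N+:6](=O)[O-]`: the bonds to make are C2-N6 and C4-O1, and the bonds to break are C2-O1 and C4-N6. The class of this step gathers steps that start from one molecule, drawn from two public data sets and recomputed alike, in each of which, as here, a carbon-nitrogen bond forms, a carbon-oxygen bond forms, a carbon-nitrogen bond breaks and a carbon-oxygen bond breaks. The sorting looks at the changing bonds and at which of them share an atom, at nothing beyond in the molecule; the members hold up to 10 non-hydrogen atoms. As a synthetic chemist I read the starting material as an open chain built on two carbons, with a different group at each end. C2 is a hemiacetal carbon: it carries one hydrogen, a free hydroxyl group and O1, and O1 in turn carries a methyl group. C4 is a methylene carbon, with two hydrogens, and its remaining bond goes to N6 of the nitro group. N6 is drawn with a formal positive charge, with one oxygen double-bonded to it and one single-bonded oxygen that has a formal negative charge. The two formal charges cancel, and the molecule is neutral as drawn. New in the product are the C4-O1 and C2-N6 bonds: C4 now bears the methoxy oxygen O1 and two hydrogens, and C2 now bears the nitro nitrogen N6, the hydroxyl group and one hydrogen. At the saddle point the reacting atoms form a ring of four atoms. Electronic energies in the gas phase, barriers from the minimum at the reactant end of the path; both levels on geometries from B3LYP-D3(BJ)/def2-SVP. Between M06-2X/def2-TZVP and ωB97M-V/def2-TZVP this step's barrier moves by -3.5 kcal/mol: from 84.4 kcal/mol to 80.9 kcal/mol. Its class, 107 steps computed alike, has a median of -2.1 kcal/mol for that change, with eight of ten from -3.6 kcal/mol to -0.8 kcal/mol: this step lies inside that span. For a next step computed alike expect the barrier at ωB97M-V/def2-TZVP within 1.5 kcal/mol of its barrier at M06-2X/def2-TZVP plus the class's median: eight of ten or more of the counted steps lay inside. Left as it stands, this step's 84.4 kcal/mol at M06-2X/def2-TZVP lies 3.5 kcal/mol from its barrier at ωB97M-V/def2-TZVP; the sum with the median, 82.3 kcal/mol, is 1.4 kcal/mol off, within the allowance. The 107 steps counted include this step.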